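Start at the reactant end of the path, before any bond has started to change, with two molecules on the left and one reaction to keep straight: `CCC[NH+:5](CCC)[BH3-:7].[CH2:4]=[O:9]>>CCC[N:5](CCC)[BH2:7].[CH3:4][OH:9]`.

As drawn, from left to right, this step is a transfer of two hydrogens from an amine borane to a carbonyl group.

Note to self: go through the left side atom by atom. The amine borane is `CCC[NH+:5](CCC)[BH3-:7]`. Its nitrogen, N5, carries four groups: two unbranched propyl chains, each attached through its methylene end, the hydrogen H5, and the boron B7. B7 carries three hydrogens. One of them is H7, the one that moves. The other two are still on boron on the right side. As drawn, N5 bears a formal plus charge and B7 a formal minus charge. So the two hydrogens that react sit on neighbouring atoms, H5 on nitrogen and H7 on boron.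

The other molecule is formaldehyde, `[CH2:4]=[O:9]`. It is as bare as a carbonyl group gets: C4 is double-bonded to O9, two plain hydrogens sit on C4, and there is no carbon substituent on the carbonyl carbon. O9 has no neighbour other than C4.

Now the bookkeeping. Two bonds form and two break. H5-O9 forms, and H7-C4 forms. H5-N5 breaks, and B7-H7 breaks. Keep the pairing in mind: the hydrogen from nitrogen ends up on oxygen, and the hydrogen from boron ends up on carbon. C4-O9 drops to a single bond. B7-N5 is drawn as a single bond on both sides, and the formal charges on N5 and B7 are gone on the right. Neither propyl chain has a bond on the list of changes.

On the right stand two neutral molecules. One is `CCC[N:5](CCC)[BH2:7]`, where N5 keeps both propyl chains and has three neighbours, and B7 keeps its two unnamed hydrogens and also has three neighbours. The other is methanol, `[CH3:4][OH:9]`, where C4 now carries three hydrogens, one of them the former H7, and O9 carries the former H5.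

A bond's progress is the share made of its change in Wiberg bond order from end to end of the path; the energies, electronic, in the gas phase, at B3LYP-D3(BJ)/def2-SVP, count from the complex of the two partners.

7.6 kcal/mol up to the saddle point, -20.1 kcal/mol from end to end of the path.

The saddle point has H5-O9 at 1.39 Å (bond order 0.28), H7-C4 at 1.32 Å (bond order 0.50), H5-N5 at 1.14 Å (bond order 0.60) and B7-H7 at 1.41 Å (bond order 0.45).

At the saddle point the four forming and breaking bonds have come 40% of their way on the mean; its class, 148 steps computed alike, has a median of 38%, with eight of ten from 34% to 40%: this step lies at the upper edge of that span, within a point of its end.

Of these steps the half with a reaction energy of -16.1 kcal/mol or under has its saddle points at a median of 37%, the other half at 39%: in this class the bonds have come less far at the saddle points of the more downhill steps; this step is of the more downhill half.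

Three classes, computed alike and ordered by their median reaction energies, each with that median and, behind it, the median of how far the bonds have come at its saddle points: 47 steps of the kind a 1,3-dipolar cycloaddition of a nitrile ylide to an alkyne: -91.4 kcal/mol, 16%; this step's own class, 148 steps: -16.1 kcal/mol, 38%; 144 steps of the kind a loss of carbon dioxide from a 1,3,4-oxathiazol-2-one to a nitrile sulfide: +8.4 kcal/mol, 62%.

A next step of this step's class has 4 points to allow for around the class's median: eight of ten or more of its steps keep within that; less far the more downhill that next step is.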